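`[H]/N=[C:9](C)\[C:2](O)=[C:1](\N)[O:6]C`

The ring in which the bonds change has four atoms at the saddle point, C1, C2, C9 and O6, and the step is drawn as `[H]/N=[C:9](C)\[C:2](O)=[C:1](\N)[O:6]C>>[H]/N=[C:9](/C)[O:6]C.N[C:1]#[C:2]O`. A carbon-oxygen bond forms, a carbon-carbon bond breaks, a carbon-oxygen bond breaks and a carbon-carbon double bond becomes a triple bond: this step and the other members of its class, steps that start from one molecule, taken from a public data set and computed anew, share this pattern of bonds. The sorting looks at the changing bonds and at which of them share an atom, at nothing beyond in the molecule; the members hold up to 10 non-hydrogen atoms. The reactant `[H]/N=[C:9](C)\[C:2](O)=[C:1](\N)[O:6]C` is an open chain built on the double bond C1-C2. C1 carries an amino group and the oxygen O6, which in turn bears a methyl group. C2 carries a hydroxyl group and is joined by a single bond to C9. C9 is the carbon of an imine: it has a double bond to a nitrogen that bears one hydrogen, and it also carries a methyl group. O6 and C9 share no bond in the reactant; C1 and C2 lie between them. In the step, C9-O6 forms, C2-C9 breaks and C1-O6 breaks, and the one molecule becomes two. One product, `[H]/N=[C:9](/C)[O:6]C`, is an imidate: the new bond gives C9 the methoxy oxygen in the place of C2. The other product, `N[C:1]#[C:2]O`, is an alkyne: C1-C2 is a triple bond there, with the amino group on C1 and the hydroxyl group on C2. Both barriers count from the minimum at the reactant end of the path, at B3LYP-D3(BJ)/def2-SVP in the gas phase, with geometries and harmonic frequencies of that level; in this class one molecule passes through the saddle point. To the electronic barrier is added the change in zero-point energy, the energy that a molecule's vibrations keep even at absolute zero. For this step the calculation gives 78.3 kcal/mol in electronic energy and 75.4 kcal/mol with zero-point energy: its correction is -2.9 kcal/mol. 78 steps of the class are counted: their median correction is -3.4 kcal/mol, and four of five run from -4.2 kcal/mol to -2.4 kcal/mol; this step's correction lies inside that range. Taking 3.4 kcal/mol off the electronic barrier of each of these steps gave the one with zero-point energy to within 1.0 kcal/mol in at least four cases in five: the margin to keep. Applied here the rule yields 74.9 kcal/mol, the calculation 75.4 kcal/mol; that leaves 0.5 kcal/mol, which is inside the margin.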